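`O=[C:8]=[CH:3]Cl.N#Cc1cccc([CH:6]=[O:9])c1>>N#Cc1cccc([C@@H:6]2[C@@H:3](Cl)[C:8](=O)[O:9]2)c1`

`O=[C:8]=[CH:3]Cl.FC(F)(F)c1cccc([CH:6]=[O:9])c1>>O=[C:8]1[C@H:3](Cl)[C@@H:6](c2cccc(C(F)(F)F)c2)[O:9]1`

Read from left to right, both reactions drawn here are of one class: each is a [2+2] cycloaddition of a ketene with a carbonyl compound to a beta-lactone.

The one change between these two drawings is a group on the aromatic ring: a cyano group in the 3-cyanophenyl member, a trifluoromethyl group in the 3-(trifluoromethyl)phenyl member. Both members start from the same ketene, chloroketene, `O=[C:8]=[CH:3]Cl`. Its central carbon C8 is double-bonded to an oxygen and to C3, and C3 carries the chlorine and a hydrogen. The partner in each member is an aromatic aldehyde: C6 is the aldehyde carbon, O9 is its oxygen, and C6 also carries a hydrogen and the aryl ring.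

In both members two bonds form, C3-C6 and C8-O9. C3-C8 drops to a single bond, and C6-O9 drops to a single bond. The aryl ring is bonded directly to C6, an atom that gains a bond. The cyano or trifluoromethyl group stands further off, meta to the ring carbon attached to C6, and it is bonded to none of the reacting atoms.

Each product holds a four-membered ring of three carbons and one oxygen, a beta-lactone. In that ring C8 is the carbonyl carbon, C3 bears the chlorine and C6 bears the aryl ring. The 3-cyanophenyl member gives `N#Cc1cccc([C@H]2OC(=O)[C@@H]2Cl)c1`, and the 3-(trifluoromethyl)phenyl member gives `O=C1O[C@H](c2cccc(C(F)(F)F)c2)[C@H]1Cl`.

The two barriers have the same kind of zero: the separated molecules; gaps of 1.0 kcal/mol or less are left uncalled; one set of geometries, from B3LYP-D3(BJ)/def2-SVP, serves both kinds of energy, and the harmonic frequencies come from there too; the level B3LYP-D3(BJ)/def2-SVP and the gas phase apply to every barrier here; a free energy here means 298.15 K and an ideal gas at 1 atm for every molecule; the free energy, unlike the electronic energy, counts that two separate molecules give up free motion to reach one saddle point.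

The 3-cyanophenyl member comes to a barrier of 10.4 kcal/mol in electronic energy, the 3-(trifluoromethyl)phenyl member to one of 9.8 kcal/mol, a gap of 0.6 kcal/mol: too close to call.

In free energy the barrier is 24.0 kcal/mol for the 3-cyanophenyl member and 22.5 kcal/mol for the 3-(trifluoromethyl)phenyl member; the 3-(trifluoromethyl)phenyl member's is the lower by 1.5 kcal/mol.

Between electronic energy and free energy the two barriers move by +13.6 kcal/mol (the 3-cyanophenyl member) and +12.7 kcal/mol (the 3-(trifluoromethyl)phenyl member); the gap between the two, counted as the 3-(trifluoromethyl)phenyl member's barrier less the 3-cyanophenyl member's, changes from -0.6 kcal/mol to -1.5 kcal/mol, by 0.9 kcal/mol.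

Over 461 counted pairs, made of 357 reactions of this class, a single barrier moves by a median of 14.1 kcal/mol, the gap of a pair by a median of 0.3 kcal/mol, signs left aside; eight of ten gaps stay within 0.8 kcal/mol; the order that is called in electronic energy, in 338 pairs, stands in free energy in 325, is turned round in none and is too close to call in 13; this pair is among those counted.

As for a further pair of this class, the gap in electronic energy stands for the gap in free energy, give or take 0.8 kcal/mol in eight cases of ten; the barriers themselves move at least twice as far: 14.1 kcal/mol in the median against 0.3 kcal/mol; these numbers leave aside how near the harmonic treatment comes to the truth.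

Here the gap moves by 0.9 kcal/mol, which is beyond the allowance of 0.8 kcal/mol; in electronic energy the two are too close to call; in free energy the 3-(trifluoromethyl)phenyl member has the lower barrier.

How often such an estimate holds was counted on some computed cases of the class; for further cases it may hold less often.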